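Methoxycarbonyl member: `COC(=O)[C:4]1=[C:1](C(F)(F)F)[CH2:3][S:7](=O)(=O)[CH2:9]1>>COC(=O)[C:4]([C:1](C(F)(F)F)=[CH2:3])=[CH2:9].O=[S:7]=O`

3-cyanophenyl member: `N#Cc1cccc([C:4]2=[C:1](C(F)(F)F)[CH2:3][S:7](=O)(=O)[CH2:9]2)c1>>N#Cc1cccc([C:4]([C:1](C(F)(F)F)=[CH2:3])=[CH2:9])c1.O=[S:7]=O`

The pair shown is made of two reactions of a single class: from left to right as drawn, a cheletropic loss of sulfur dioxide from a 3-sulfolene to a diene each time.

Same in both: the left-hand side is one molecule, a five-membered ring of C1, C3, S7, C9 and C4, with two oxygens on S7, a double bond between C1 and C4, and a trifluoromethyl group on C1. The right-hand side is two molecules: an open-chain diene and sulfur dioxide, which holds S7 and its two oxygens.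

Bond changes, told once for both members. C3-S7 breaks and C9-S7 breaks, and with that the ring is gone. C3-C1 rises to a double bond. C4-C9 rises to a double bond. C1-C4 drops to a single bond. The diene chain runs C3, C1, C4, C9, with methylene ends at C3 and C9.

The one changed group sits on C4. In the methoxycarbonyl member it is an ester group, attached through its carbonyl carbon. In the 3-cyanophenyl member it is a benzene ring attached through one ring carbon, with a cyano group in the meta position on that ring, away from the atoms whose bonds change.

Placement: on the left-hand side the group stands on C4, itself an atom whose bonds change, and next to C9, one of the two carbons bonded to S7. On the right-hand side it stands on the same atom, now an inner carbon of the diene, next to the methylene end C9.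

Only the medium changes; the reaction energies stay electronic and at B3LYP-D3(BJ)/def2-SVP; both reaction energies are defined alike: the difference between the separate, relaxed molecules of the two sides, with the left-hand side subtracted; in the solvent model no structure is relaxed again: reactants and products stand as optimised in the gas phase; reaction energies are ranked with their signs, the more negative being the lower, and not ranked at 1.0 kcal/mol or less apart.

For the reaction energy in the gas phase the calculation returns 6.3 kcal/mol for the methoxycarbonyl member and 7.0 kcal/mol for the 3-cyanophenyl member, 0.7 kcal/mol from each other: no lower member is named.

In a conductor-like polarizable continuum model of acetonitrile, 9.1 kcal/mol is computed as the reaction energy of the methoxycarbonyl member, 11.0 kcal/mol as that of the 3-cyanophenyl member; the two differ by 1.9 kcal/mol, with the methoxycarbonyl member the lower.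

Run the 3-cyanophenyl member's reaction forwards and the methoxycarbonyl member's backwards, on paper: the energy of that exchange is the 3-cyanophenyl member's reaction energy less the methoxycarbonyl member's.

On going from the gas phase to the conductor-like model of acetonitrile the reaction energy of the methoxycarbonyl member shifts by +2.8 kcal/mol, the one of the 3-cyanophenyl member by +4.0 kcal/mol; the difference between the two changes by 1.2 kcal/mol, from +0.7 kcal/mol to +1.9 kcal/mol.

The count for this class covers 365 pairs built from 285 reactions: a pair's difference changes by a median of 0.5 kcal/mol, against 3.2 kcal/mol for a reaction energy alone, both as sizes; in eight pairs out of ten the change is 0.9 kcal/mol or less; for the 269 pairs that can be ranked in the gas phase, the ranking in the conductor-like model of acetonitrile is the same in 258, reversed in none and too close to call in 11; this pair was itself counted.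

In the case of one more pair from this class, the difference in the conductor-like model of acetonitrile can be put equal to the one in the gas phase, a rule that is off by 0.9 kcal/mol or less eight times out of ten; the ranking is kept in 258 of 269 ranked pairs; one reaction energy alone shifts by 3.2 kcal/mol in the median, at least double the 0.5 kcal/mol of a difference; the counts compare one setting with the other and give no verdict on the continuum model.

Held against that rule, this pair's difference changes by 1.2 kcal/mol, outside the rule's 0.9 kcal/mol; in the gas phase no lower member can be named, while in the conductor-like model of acetonitrile the methoxycarbonyl member lies lower.

How often such an estimate holds was counted on some computed cases of the class; for further cases it may hold less often.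

The def2-SVP basis is too small for the bonds of oxidised sulfur. B3LYP-D3(BJ)/def2-SVP puts the gas-phase reaction energies too low: on the same geometries ωB97M-V/def2-TZVP gives +14.4 kcal/mol for the methoxycarbonyl member and +15.6 kcal/mol for the 3-cyanophenyl member.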